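As drawn in `C/[C:7]([C:1](O)=[CH2:9])=[C:6](/C)N>>C[C:7]1=[C:1](O)[CH2:9][C:6]1(C)N`, a hydroxyl group sits on C1, an amino group on C6 and a methyl group on each of C6 and C7, while C9 is an unsubstituted methylene end. This step is classed by the bonds that change in it: a carbon-carbon bond forms, a carbon-carbon single bond becomes a double bond and two carbon-carbon double bonds become single bonds; the other members are steps that start from one molecule, taken from a public data set and computed anew, that share this pattern. Of a structure only the changing bonds, and which of them have an atom in common, decide on membership; 10 non-hydrogen atoms is the largest member's size. The reactant is a conjugated diene: its four-carbon chain runs C9, C1, C7, C6, with double bonds at C1-C9 and C7-C6 and a single bond at C1-C7 between them. With its hydroxyl group on the double bond to C9, C1 is an enol carbon; with its amino group on the double bond to C7, C6 is an enamine carbon. The chain ends are C9 and C6, and the step joins them: C6-C9 forms. C1-C9 drops to a single bond, C7-C6 drops to a single bond, and C1-C7 rises to a double bond. The product, `C[C:7]1=[C:1](O)[CH2:9][C:6]1(C)N`, is an isomer of the reactant and a cyclobutene, with a new ring of four carbon atoms. In it C6 is a saturated carbon bearing the amino and methyl groups, C9 is a ring methylene group bonded to C1 and C6, and C1 and C7 share the ring's double bond, with the hydroxyl group on C1 and the methyl group on C7. Both barriers count from the minimum at the reactant end of the path, at B3LYP-D3(BJ)/def2-SVP in the gas phase, with geometries and harmonic frequencies of that level; in this class one molecule passes through the saddle point. The zero-point energy is the vibrational energy left at absolute zero; the saddle point's share less the starting point's is added to the electronic barrier. The electronic barrier of this step, 34.2 kcal/mol, becomes 33.2 kcal/mol with zero-point energy: the correction amounts to -1.0 kcal/mol. 344 of this class's steps give a median correction of -1.3 kcal/mol; their middle four fifths span -1.8 kcal/mol to -0.8 kcal/mol; the step told here lies inside that range. A margin of 0.5 kcal/mol around the electronic barrier less 1.3 kcal/mol took in at least four in five of these steps: keep it for a further step. Tried on this step: 34.2 kcal/mol with 1.3 kcal/mol taken off comes to 32.9 kcal/mol; the calculation gives 33.2 kcal/mol: 0.3 kcal/mol off, inside the margin.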